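Which bonds change when the nitro group and the hydroxyl group on two neighbouring carbons exchange places in `C[C:9](C)([N+:5](=O)[O-])[CH2:3][OH:4]>>C[C:9](C)([OH:4])[CH2:3][N+:5](=O)[O-]`, and how high is the barrier of this step?

In this step, as in every member of its class, a carbon-nitrogen bond forms, a carbon-oxygen bond forms, a carbon-nitrogen bond breaks and a carbon-oxygen bond breaks; the members are steps that start from one molecule, all from two public data sets and recomputed here. Membership goes by the changing bonds and by which of them share an atom, not by what else the molecule bears; the largest member has 10 non-hydrogen atoms.

In the reactant `C[C:9](C)([CH2:3][OH:4])[N+:5](=O)[O-]`, C9 carries two methyl groups, the nitro group through N5, and the methylene carbon C3, and it bears no hydrogen. C3 carries two hydrogens and, through O4, the hydroxyl group. N5 bears a formal positive charge and is joined to two oxygens, one by a double bond and one by a single bond; the singly bonded oxygen bears a formal negative charge, and the molecule as a whole is neutral. C9-N5 breaks and C3-O4 breaks. C3-N5 forms and C9-O4 forms. At the saddle point the reacting atoms C3, N5, C9 and O4 form a ring of four atoms. In the product `C[C:9](C)([OH:4])[CH2:3][N+:5](=O)[O-]`, C9 now bears the hydroxyl group through the new bond to O4 beside its two methyl groups, and C3, still with two hydrogens, bears the nitro group through the new bond to N5.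

On geometries from B3LYP-D3(BJ)/def2-SVP throughout: electronic energies in the gas phase, with barriers from the minimum at the reactant end of the path. From B3LYP/def2-SVP to B3LYP-D3(BJ)/def2-SVP this step's barrier goes from 71.4 kcal/mol to 71.9 kcal/mol: by +0.5 kcal/mol. Of its class 107 steps are computed alike: for them that move has a median of -0.2 kcal/mol, and eight of ten lie between -0.8 kcal/mol and +0.3 kcal/mol: this step lies over the upper end of that span. The class's median move is small, -0.2 kcal/mol, so it is the allowance that counts; the barrier at B3LYP-D3(BJ)/def2-SVP of a next step computed alike is estimated by its barrier at B3LYP/def2-SVP with the class's median added, give or take 0.6 kcal/mol: of the steps counted, eight of ten or more bear that out. Left as it stands, this step's 71.4 kcal/mol at B3LYP/def2-SVP lies 0.5 kcal/mol from its barrier at B3LYP-D3(BJ)/def2-SVP; adding the median gives 71.2 kcal/mol and leaves 0.7 kcal/mol: outside the allowance; on this step the median added makes the miss larger, not smaller. The 107 steps counted include this step.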